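Which bonds have to be made and broken in `[H]/N=[N:9]/C=[C:7](/C)[CH:6]=C>>[H]/N=[N+:9](/C=[C-:7]/C)[CH:6]=C`, and how large is the barrier of the step? The steps classed with this one are steps that start from one molecule, taken from two public data sets and computed anew; they share one pattern of bonds with it: a carbon-nitrogen bond forms and a carbon-carbon bond breaks. The sorting looks at the changing bonds and at which of them share an atom, at nothing beyond in the molecule; the members hold up to 10 non-hydrogen atoms.

Here C6-N9 forms and C7-C6 breaks. These two bonds share C6, the atom that exchanges C7 for N9 as its partner. The reactant is an open chain with one methyl branch. At one end of the chain stands a nitrogen that bears one hydrogen and is double-bonded to N9. N9 carries no formal charge and has a single bond to a methine carbon, and that methine carbon is double-bonded to C7. N9 and C7 are thus attached to the same carbon and stand one atom apart. C7 bears the methyl group and a single bond to C6. C6 is the inner carbon of a vinyl group: it bears one hydrogen and a double bond to a terminal methylene carbon. In the product the vinyl group stands on N9 through the new bond C6-N9. N9 now bears a formal positive charge, and C7 now bears a formal negative charge, with the methyl group and the methine carbon as its two neighbours.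

Both barriers count from the minimum at the reactant end of the path, at B3LYP-D3(BJ)/def2-SVP in the gas phase, with geometries and harmonic frequencies of that level; in this class one molecule passes through the saddle point. A barrier with zero-point energy is the electronic barrier plus the change in the energy that vibrations retain at absolute zero. This step's barrier is 74.8 kcal/mol in electronic energy and 72.5 kcal/mol with zero-point energy: a correction of -2.3 kcal/mol. 250 steps of the class are counted: their median correction is -2.1 kcal/mol, and four of five run from -3.1 kcal/mol to -1.7 kcal/mol; this step's correction lies inside that range. The rule to carry over: electronic barrier less 2.1 kcal/mol gives the barrier with zero-point energy, within 1.0 kcal/mol for at least four in five counted steps. Applied here the rule yields 72.7 kcal/mol, the calculation 72.5 kcal/mol; that leaves 0.2 kcal/mol, which is inside the margin.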